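I start with the drawing: `FC(F)(F)c1ccc([C:2](=[O:3])[N-:4][N+:1]#[C:7]c2ccccc2)cc1>>FC(F)(F)c1ccc(-[c:2]2[o:3][c:7](-c3ccccc3)[n:1][n:4]2)cc1`.

As drawn, from left to right, this step is a ring closure of an N-acyl nitrile imine to a 1,3,4-oxadiazole.

I read the left side atom by atom. C2 is the carbonyl carbon. It carries a benzene ring with a trifluoromethyl group at the para position. It is double-bonded to O3 and single-bonded to N4. N4 bears the negative formal charge. N1 sits next to it, bears the positive formal charge and is triple-bonded to C7. C7 carries a plain phenyl ring. So the reacting atoms make an open chain: O3, C2, N4, N1, C7.

The product has a five-membered ring. I now list what has to change. C7-O3 is the new bond, and it closes the ring. C2-O3 drops to a single bond. N4-C2 rises to a double bond. C7-N1 drops to a double bond.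

That leaves my questions. How far apart are the two chain ends at the transition state? How much of the new bond exists there? Where do the neighbouring bonds stand? Does the charge on either end shift? How high is the climb, and where does the step finish?

I take the distance. The calculation has a C7-O3 distance of 2.30 Å at the transition state. The path ends on a C7-O3 distance of 1.36 Å at the product end of the path.

Next I need a measure of bonding. Here, by bond order is meant the Wiberg bond order in the IAO basis, by charge the IAO charge, at B3LYP-D3(BJ)/def2-SVP. For the new bond, the optimised structure shows C7-O3 with a bond order of 0.21 at the transition state. Along the chain I find N4-C2 with a bond order of 1.22, C7-N1 with a bond order of 2.21 and C2-O3 with a bond order of 1.59.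

I place the saddle point on the path. C7-O3 has made 16% of its change in bond order. The transition state is early. Along the path the bonds change in one stage.

Now I check the two chain ends for charge. The carbon end shows C7 with a charge of 0.11 e at the reactant end of the path and C7 with a charge of 0.20 e at the transition state. The oxygen end shows O3 with a charge of -0.48 e at the reactant end of the path and O3 with a charge of -0.47 e at the transition state.

That brings me to the energy. I fix the convention: barriers are counted from the reactant at its lowest located minimum; unless something else is named they are given in electronic energy, in the gas phase, at B3LYP-D3(BJ)/def2-TZVP//B3LYP-D3(BJ)/def2-SVP. For this ring closure I get a barrier in electronic energy above the reactant at its lowest located minimum at B3LYP-D3(BJ)/def2-TZVP//B3LYP-D3(BJ)/def2-SVP in the gas phase that comes to 6.6 kcal/mol.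

One question remains: where does the step finish? It finishes at a reaction energy of -30.4 kcal/mol in electronic energy between the separate, relaxed molecules of the two sides at B3LYP-D3(BJ)/def2-TZVP//B3LYP-D3(BJ)/def2-SVP in the gas phase. On the same geometries the more reliable ωB97M-V/def2-TZVP gives this step a reaction energy of -39.7 kcal/mol.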